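What happens at the atoms of this ring when it gives up carbon dioxide?

Start from the drawing, `COC(=O)[C:6]1=[C:9](C=O)[CH2:4][O:1][C:5](=O)[CH2:7]1>>COC(=O)[C:6]([C:9](C=O)=[CH2:4])=[CH2:7].O=[C:5]=[O:1]`: in the reactant C6 carries the methyl ester group, C9 carries the aldehyde group, and these two carbons share the ring's double bond. The step drawn here, read from left to right, is a retro-hetero-Diels-Alder loss of carbon dioxide from a 3,6-dihydro-2-pyranone to a diene.

The ring has six members: C6, C9, C4, O1, C5 and C7. C4 and C7 are both methylene carbons. C4 is joined to the ring oxygen O1, and C7 is joined to the carbonyl carbon C5, which also holds O1. Two bonds break: C7-C5 and C4-O1. C5 departs with O1 and its carbonyl oxygen, and O1-C5 rises to a double bond. In the carbon chain that remains, C7-C6 rises to a double bond, C9-C4 rises to a double bond, and C6-C9 drops to a single bond. C4 and C7 are now the methylene ends of the diene.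

All barriers rest on electronic energies from B3LYP-D3(BJ)/def2-SVP; as its zero a barrier has the reactant at its lowest located minimum; the geometries are those optimised in the gas phase, and a solvent model enters by single-point energies on them. For this step a barrier of 43.9 kcal/mol in the gas phase stands beside one of 42.0 kcal/mol in a conductor-like polarizable continuum model of acetonitrile: the change of medium shifts the barrier by -1.9 kcal/mol. Taking the 493 counted steps of the class together, the median shift of the barrier is -2.4 kcal/mol; eight of ten lie between -4.2 kcal/mol and -0.8 kcal/mol; this step, itself counted, lies within that span. Turning to a further step of this class, the class's rule gives that step's barrier in the conductor-like model of acetonitrile as the one in the gas phase less 2.4 kcal/mol, in most cases within 1.8 kcal/mol, the farthest that the span runs from its median; the margin tells how well the one medium's barrier can stand in for the other's, nothing on the continuum model's accuracy; the margin of this class is larger than half of its median shift (1.8 kcal/mol against 2.4 kcal/mol): in eight of ten counted steps the barrier shifts the same way, by -4.2 kcal/mol at one end and -0.8 kcal/mol at the other. For the step at hand, 43.9 kcal/mol less 2.4 kcal/mol gives 41.5 kcal/mol, and the calculation in the conductor-like model of acetonitrile has 42.0 kcal/mol, so that 0.5 kcal/mol lies between the two, inside the margin; had nothing been taken off, 1.9 kcal/mol would lie between the two.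

How often such an estimate holds was counted on some computed cases of the class; for further cases it may hold less often.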